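In `N[O:7][CH3:8].C[CH:6]=[CH2:1]>>C[CH:6]([CH2:1][O:7]N)[CH3:8]`, which bonds have to be made and broken, and what does the calculation give for the barrier?

Two bonds have to be made, C8-C6 and O7-C1, one has to be broken, C8-O7, and C6-C1 drops to a single bond. The bonds that change in this step: a carbon-carbon bond forms, a carbon-oxygen bond forms, a carbon-oxygen bond breaks and a carbon-carbon double bond becomes a single bond; the members of its class, steps that start from two molecules, drawn from a public data set and recomputed here, share this pattern. In the steps of one class the same bonds change and the same ones share an atom; the members have at most 10 non-hydrogen atoms.

Let us look at what each partner brings. The first molecule is methoxyamine: a methyl carbon, C8, with three hydrogens, is joined to O7, and O7 carries an amino group. The second is propene, whose double bond runs between C6 and C1. C6 bears one hydrogen and a methyl group; C1 is the methylene end with two hydrogens. The four reacting atoms are the ends of two bonds of the starting molecules, C8-O7 in the one and C6-C1 in the other. At the saddle point they form a ring of four atoms, running C8, O7, C1, C6. In the product, C6 bears its hydrogen and two methyl groups, one of them built on C8, and C1 is a methylene carbon between C6 and O7, which now links C1 to the amino group.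

Gas phase, electronic energies, barriers from the separated molecules; the geometries come from B3LYP-D3(BJ)/def2-SVP. This step's barrier is 81.2 kcal/mol at M06-2X/def2-TZVP and 78.9 kcal/mol at ωB97M-V/def2-TZVP: it moves by -2.3 kcal/mol. That move has a median of -2.8 kcal/mol in its class (179 steps computed alike) and runs from -4.1 kcal/mol to -1.7 kcal/mol in eight of ten: this step lies inside that span. What carries over to a next step computed alike is the barrier at M06-2X/def2-TZVP plus the class's median, with an allowance of 1.3 kcal/mol, as an estimate of the barrier at ωB97M-V/def2-TZVP: in the class itself that held for eight of ten or more of the steps. With nothing added this step's barriers at M06-2X/def2-TZVP and at ωB97M-V/def2-TZVP lie 2.3 kcal/mol apart; the class's median added gives a sum of 78.4 kcal/mol, 0.5 kcal/mol away: within the allowance. This step is one of the 179 steps counted.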